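Which bonds change in this step, and between which labelled atoms? The step as drawn is `C[C:5]#[N+:4][CH-:2]/[C:6](C(F)(F)F)=[N:9]/C>>C[c:5]1[n:4][cH:2][c:6](C(F)(F)F)[n:9]1C`. The step drawn here, read from left to right, is a ring closure of a C-imidoyl nitrile ylide to an imidazole. A methyl group sits on C5 and another methyl group sits on N9. C6 bears the trifluoromethyl group, and C2 bears one hydrogen. In the reactant, C5 is triply bonded to N4, which carries the formal positive charge. N4 is singly bonded to C2, which carries the formal negative charge. C2 is singly bonded to C6, and C6 is doubly bonded to N9. The two ends of this open chain are C5 and N9, and the new bond C5-N9 forms between them. C5-N4 drops from a triple bond to a double bond, C2-C6 rises to a double bond, and C6-N9 drops to a single bond. The product carries no formal charges, and its five-membered ring holds C5, N4, C2, C6 and N9. In that ring, C5 stands between N4 and N9, and N9 is bonded to C5, C6 and its methyl carbon. Nothing was optimised in a solvent model: the gas-phase geometries are kept, and the energy in such a model is computed on them as they are; barriers are told in electronic energy, at B3LYP-D3(BJ)/def2-SVP; the zero of every barrier is the reactant at its lowest located minimum. This step has a barrier of 1.5 kcal/mol in the gas phase and one of 1.9 kcal/mol in a conductor-like polarizable continuum model of toluene, a shift of +0.4 kcal/mol with the change of medium. Across the 64 steps counted in this class, the same change of medium shifts the barrier by +0.5 kcal/mol in the median, and by +0.2 kcal/mol to +0.8 kcal/mol in eight of ten; this step is one of the counted; it lies within that span. With a further step of the class in view, add 0.5 kcal/mol to its barrier in the gas phase to estimate the one in the conductor-like model of toluene; the margin that goes with the estimate is 0.3 kcal/mol (so far does the span reach from its median); the margin speaks of the shift alone and leaves open whether the continuum model is right; the margin of this class is larger than half of its median shift (0.3 kcal/mol against 0.5 kcal/mol): in eight of ten counted steps the barrier shifts the same way, by +0.2 kcal/mol at one end and +0.8 kcal/mol at the other. For the step at hand, 1.5 kcal/mol plus 0.5 kcal/mol gives 2.0 kcal/mol, while the conductor-like model of toluene gives 1.9 kcal/mol, and that leaves 0.1 kcal/mol, inside the margin; without the 0.5 kcal/mol of the rule the gap is 0.4 kcal/mol.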